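What does the barrier of this step come to in two kinds of calculation, and what do I allow for on a next step of its class?

Start with the drawing: `CC(=O)[C:3]#[N+:2][S-:1].c1csc([CH:4]=[O:7])c1>>CC(=O)[C:3]1=[N:2][S:1][O:7][C@@H:4]1c1cccs1`. In `CC(=O)[C:3]#[N+:2][S-:1]` an acetyl group sits on C3, and C3 is joined by a triple bond to N2, which carries a formal positive charge and is bonded to S1, which carries a formal negative charge. In `[O:7]=[CH:4]c1cccs1` the aldehyde carbon C4 bears one hydrogen and a thiophene ring, attached through the ring carbon next to the ring sulfur, and C4 is double-bonded to O7.

The step drawn here, read from left to right, is a 1,3-dipolar cycloaddition of a nitrile sulfide to a carbonyl group. This way round is one of two ways in which these two partners could add; calculation alone does not settle which way such partners take in an experiment.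

Two bonds form: C3-C4 joins the nitrile carbon to the aldehyde carbon, and S1-O7 joins the terminal sulfur to the aldehyde oxygen. C3-N2 is triple in the nitrile sulfide and double in the product. C4-O7 drops to a single bond. The product `CC(=O)[C:3]1=[N:2][S:1][O:7][C@@H:4]1c1cccs1` holds a new five-membered ring of C3, N2, S1, O7 and C4, with no formal charges; C3 bears the acetyl group, and C4 is a stereocentre bearing its hydrogen and the thiophene ring.

On geometries from B3LYP-D3(BJ)/def2-SVP throughout: electronic energies in the gas phase, with barriers from the separated molecules. This step's barrier reads 19.6 kcal/mol at B3LYP/def2-SVP and 10.7 kcal/mol at B3LYP-D3(BJ)/def2-SVP, a move by -8.9 kcal/mol. Among the 52 steps of its class computed alike the median move is -7.7 kcal/mol; between -9.1 kcal/mol and -6.0 kcal/mol lie eight of ten: this step lies inside that span. Take the barrier at B3LYP/def2-SVP of a next step computed alike and add the median of its class; the barrier at B3LYP-D3(BJ)/def2-SVP should lie within 1.7 kcal/mol of that: among the steps counted the allowance covered eight of ten or more. With nothing added this step's barriers at B3LYP/def2-SVP and at B3LYP-D3(BJ)/def2-SVP lie 8.9 kcal/mol apart; the sum with the median, 11.9 kcal/mol, is 1.2 kcal/mol off, within the allowance. The 52 steps counted do not include this step.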